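Notes to self on this one. Start at the reactant end of the path, with the structures: `C[C:2]1(C)[O:1][CH:8]=[C:3]1c1ccc(Br)cc1>>C[C:2](C)=[C:3](c1ccc(Br)cc1)[CH:8]=[O:1]`. As drawn, from left to right, this step is a four-electron ring opening of a 2H-oxete.

The reactant is a four-membered ring with one oxygen and three carbons in it. Walk round it by the labels. O1 is bonded to C2 and to C8. C2 is the ring carbon with two methyl groups on it, and its other ring neighbour is C3. C3 carries the bromophenyl group and is joined to C8 by the ring's double bond. C8 carries one hydrogen and is bonded to O1. The bromine stands on the aryl ring, opposite the bond to C3.

On the product side the ring is gone, and the atoms run in an open chain: O1 doubly bonded to C8, C8 singly bonded to C3, C3 doubly bonded to C2. C2 still has both methyl groups, C3 still has the bromophenyl group, and C8 still has its hydrogen.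

Reading the drawing bond by bond, O1-C2 breaks. C8-C3 drops to a single bond. C3-C2 rises to a double bond. O1-C8 rises to a double bond. Nothing in the drawing forms a bond between atoms that start apart. The aryl ring is drawn alike on both sides.

Now for what the calculation says about the path. Along the path the bonds change in one stage. The level is B3LYP-D3(BJ)/def2-SVP in the gas phase and the energies are given in electronic energy, unless something else is named; a barrier is counted from the minimum at the reactant end of the path. By bond order is meant the Wiberg bond order in the IAO basis, by charge the IAO charge. The bond to watch is O1-C2, the one that breaks in the drawing.

Look at O1-C2 here: the point at 49% of the stretch of the path in which the bonds change has an electronic energy at B3LYP-D3(BJ)/def2-SVP in the gas phase of 23.5 kcal/mol above the minimum at the reactant end of the path, with 1.99 Å for O1-C2 (bond order 0.53). Where along the path is the change in O1-C2 at its midpoint? O1-C2 is half changed at 54% of the stretch of the path in which the bonds change. Where does the transition state lie? The transition state lies at 60% of that stretch. How high is the barrier there? The path passes over a barrier above the minimum at the reactant end of the path, in electronic energy at B3LYP-D3(BJ)/def2-SVP in the gas phase that comes to 24.4 kcal/mol. Next to it stands a barrier above the minimum at the reactant end of the path, in electronic energy at ωB97M-V/def2-TZVP//B3LYP-D3(BJ)/def2-SVP in the gas phase that comes to 28.1 kcal/mol. How far has the bond change come at the transition state? Judged by how far the bond change has come at the transition state, 58% (under 40% early, over 60% late), the transition state is central; the per cent of the stretch says where it lies on the way, which is another measure.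

Now O1-C2 once more: the point at 72% of the stretch of the path in which the bonds change has an electronic energy at B3LYP-D3(BJ)/def2-SVP in the gas phase of 23.5 kcal/mol above the minimum at the reactant end of the path, with 2.18 Å for O1-C2 (bond order 0.28). The path goes on beyond the point at 72% of that stretch: the energy there is still 42.4 kcal/mol above the minimum at the product end of the path. The step has a reaction energy between the minima at the two ends of the path, in electronic energy at B3LYP-D3(BJ)/def2-SVP in the gas phase that comes to -18.9 kcal/mol.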